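On seeing `Fc1ccccc1[C:6]#[N+:4][O-:8].CC(=O)[C:2]#[CH:5]>>CC(=O)[c:2]1[o:8][n:4][c:6](-c2ccccc2F)[cH:5]1`, the forecaster thought at once of a five-membered ring closing. The step drawn here, read from left to right, is a 1,3-dipolar cycloaddition of a nitrile oxide to an alkyne. Partner A is `[O-:8][N+:4]#[C:6]c1ccccc1F`, which bears N4, C6 and O8, and partner B is `[CH:5]#[C:2]C(C)=O`, which bears C2 and C5.

The drawing comes next, atom by atom. C6 carries the fluorophenyl ring, and N4 sits between C6 and O8. C2 carries the acetyl group, while C5 keeps its hydrogen. Partner A brings three ring atoms, N4, C6 and O8, and partner B brings two, C2 and C5. Two bonds form, C6-C5 and O8-C2. In the product ring the acetyl group stands on C2, right next to O8, and the fluorophenyl ring stands on C6.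

The forecaster reasoned that the acetyl group would pull electron density out of the alkyne. That pull should make C5 the better acceptor. The forecaster mistook C6 for the nucleophilic end of the dipole, which in a nitrile oxide is the oxygen, and so expected that C6 would attack C5 and O8 would land on C2. The same polarization should make the two new bonds uneven at the saddle point. The forecaster expected C6-C5 to be noticeably shorter than O8-C2. Both distances should still be long there. The forecaster pictured a fairly compact transition state. It judged the climb from the complex of the two partners with that picture in mind. The forecaster argued that strong activation by the acetyl group and an exothermic ring closure should put the saddle point early.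

Now the calculation, beginning with the saddle point, where the reacting atoms form a ring of five atoms. The optimised structure puts C6-C5 at 2.15 Å at the transition state. The forecast of 2.18 Å for C6-C5 proved 0.03 Å too long, which counts as a hit. On the oxygen side the same structure has O8-C2 at 2.44 Å. The forecast of 2.55 Å for O8-C2 proved 0.11 Å too long, which counts as a hit. For scale, the finished ring has C6-C5 at 1.43 Å at the product end of the path and O8-C2 at 1.35 Å.

A note on vocabulary for the next lines: by bond order is meant the Wiberg bond order in the IAO basis, by charge the IAO charge, at B3LYP-D3(BJ)/def2-SVP. How much bonding is there at the saddle point? The new bonds carry a C6-C5 bond order of 0.30 at the transition state and an O8-C2 bond order of 0.16. Inside the two partners, the bonds already present show an N4-O8 bond order of 1.45, a C6-N4 bond order of 2.06 and a C5-C2 bond order of 2.57. Now the progress of each new bond: C6-C5 stands at 24% of its change in bond order, and O8-C2 stands at 14% of its change in bond order. On average the two forming bonds stand at 19% of their change in bond order, with a synchronicity of 0.74 at the transition state. The blind forecast that the transition state would be early holds: the saddle point is early. The path runs in one stage, and along the path C6-C5 changes before O8-C2.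

That leaves the energy side. One convention before any energy appears: unless the sentence names something else, read every energy as electronic energy at ωB97M-V/def2-TZVP on geometries from B3LYP-D3(BJ)/def2-SVP in the gas phase and every barrier as measured from the complex of the two partners. Orbitals next: the gap from the HOMO of partner A to the LUMO of partner B at B3LYP-D3(BJ)/def2-SVP, 4.8 eV, is smaller than the gap from the HOMO of partner B to the LUMO of partner A at B3LYP-D3(BJ)/def2-SVP, 5.7 eV. Reaching the saddle-point geometry costs each partner something, and an attraction stands against that cost: the 15.4 kcal/mol of electronic energy to distort partner A, the 5.2 kcal/mol of electronic energy to distort partner B and the electronic interaction energy of -13.3 kcal/mol between them add up to the barrier of 7.3 kcal/mol in electronic energy above the separated molecules at B3LYP-D3(BJ)/def2-SVP in the gas phase. A quick check on the medium: going from the gas phase to a conductor-like polarizable continuum model of acetonitrile at B3LYP-D3(BJ)/def2-SVP, in electronic energy, raises the barrier, counted from the separated molecules, by 1.3 kcal/mol. The same check for the other solvent: going from the gas phase to the SMD (solvation model based on density) continuum model of toluene at B3LYP-D3(BJ)/def2-SVP, in electronic energy, raises the barrier, counted from the separated molecules, by 1.2 kcal/mol. The full step carries a reaction energy that comes to -78.9 kcal/mol in electronic energy between the minima at the two ends of the path at ωB97M-V/def2-TZVP//B3LYP-D3(BJ)/def2-SVP in the gas phase.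

The climb itself remains. The calculation's figure for this step is a barrier of 18.9 kcal/mol in electronic energy above the complex of the two partners at ωB97M-V/def2-TZVP//B3LYP-D3(BJ)/def2-SVP in the gas phase. The blind forecast of 12.0 kcal/mol for the barrier in electronic energy above the complex of the two partners at ωB97M-V/def2-TZVP//B3LYP-D3(BJ)/def2-SVP in the gas phase proved 6.9 kcal/mol too low.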